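The question is which way the ring of `N#Cc1cccc([C@@H:4]2[CH:3]=[CH:5][CH2:9][S:8]2(=O)=O)c1` opens when it gives up sulfur dioxide, to the E-alkene or to the Z-alkene, and how high the barrier to each is.

The reactant is a five-membered ring of one sulfur and four carbons. Sulfur S8 carries two oxygens and is bonded to C4 and C9. C4 bears the meta-cyanophenyl ring and one hydrogen, and it is the one stereocentre. C9 is a methylene group with two hydrogens. The two remaining ring carbons, C3 and C5, share the double bond, with C3 next to C4 and C5 next to C9.

Both paths change the same bonds. C4-S8 and C9-S8 break, sulfur leaves as sulfur dioxide, C4-C3 and C5-C9 rise to double bonds, and C3-C5 drops to a single bond. The E-alkene path is `N#Cc1cccc([C@@H:4]2[CH:3]=[CH:5][CH2:9][S:8]2(=O)=O)c1>>N#Cc1cccc(/[CH:4]=[CH:3]/[CH:5]=[CH2:9])c1.O=[S:8]=O`, and the Z-alkene path is `N#Cc1cccc([C@@H:4]2[CH:3]=[CH:5][CH2:9][S:8]2(=O)=O)c1>>N#Cc1cccc(/[CH:4]=[CH:3]\[CH:5]=[CH2:9])c1.O=[S:8]=O`. The two products differ only about C4-C3, where the aryl ring and C5 lie trans in one and cis in the other.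

The forecaster reasoned that the ring would unfold in one concerted step into a diene born in its cisoid shape. The two paths would then differ only in which way the groups on C4 would rotate as that carbon leaves sulfur. A group swinging outward would end up trans to the C5-C9 fragment and give the E-alkene, and a group swinging inward would end up cis to it and give the Z-alkene. The forecaster judged that the cyano group would be too remote to change the outcome and that the size of the aryl ring would decide. On the Z-alkene path the ring should rotate into the concave interior of the forming diene and run into the hydrogen on C9. It should also twist out of the plane of the developing pi system and lose conjugation. On the E-alkene path the ring should rotate into open space and stay nearly coplanar with the emerging C4-C3 double bond, while the hydrogen on C4 would turn inward. The forecaster expected that the E-alkene path would have the lower barrier and that the gap would come from aryl against hydrogen plus a small conjugation bonus.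

What follows is electronic energy at ωB97M-V/def2-TZVP on geometries from B3LYP-D3(BJ)/def2-SVP in the gas phase wherever nothing else is named, with each barrier counted from the reactant at its lowest located minimum. As to the ordering of the two barriers, the blind forecast that the E-alkene path would have the lower barrier holds: the barrier in electronic energy above the reactant at its lowest located minimum at ωB97M-V/def2-TZVP//B3LYP-D3(BJ)/def2-SVP in the gas phase on the E-alkene path, 29.8 kcal/mol, is lower than that on the Z-alkene path, 34.5 kcal/mol. The blind forecast of 3.0 kcal/mol for the gap by which the E-alkene path would lie below the other, both barriers taken in electronic energy above the reactant at its lowest located minimum at ωB97M-V/def2-TZVP//B3LYP-D3(BJ)/def2-SVP in the gas phase, came out 1.7 kcal/mol too small, which counts as a hit.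

Next come the two transition states and the bonds to sulfur. Bond orders are Wiberg bond orders in the IAO basis, at B3LYP-D3(BJ)/def2-SVP. The transition state is central in both paths. The optimised structures have lengths of 2.40 Å for C4-S8 and 2.24 Å for C9-S8 at the E-alkene transition state, and lengths of 2.46 Å for C4-S8 and 2.25 Å for C9-S8 at the Z-alkene transition state. Set side by side, the two paths are about the same in the C9-S8 distance, the mean share of their change in bond order that the two breaking bonds have made and the synchronicity, all at the transition state. At the aryl-bearing carbon, C4-S8 at the Z-alkene transition state, 2.46 Å, is longer than that bond at the E-alkene transition state, 2.40 Å.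

On the energies, the barrier in electronic energy above the reactant at its lowest located minimum at ωB97M-V/def2-TZVP//B3LYP-D3(BJ)/def2-SVP in the gas phase of the E-alkene path lies 4.7 kcal/mol below that of the Z-alkene path, and the E-alkene path is favoured over the Z-alkene path, of the paths computed. For the overall change, the reaction energy in electronic energy between the separate, relaxed molecules of the two sides at ωB97M-V/def2-TZVP//B3LYP-D3(BJ)/def2-SVP in the gas phase on the E-alkene path, 13.3 kcal/mol, is lower than that on the Z-alkene path, 15.6 kcal/mol. For the same two structures, the barrier in electronic energy above the reactant at its lowest located minimum at B3LYP-D3(BJ)/def2-SVP in the gas phase on the Z-alkene path, 19.4 kcal/mol, is higher than that on the E-alkene path, 16.2 kcal/mol.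

Does the C4-S8 distance at the transition state go along with the barrier in this pair?

In this pair the lower barrier in electronic energy above the reactant at its lowest located minimum at ωB97M-V/def2-TZVP//B3LYP-D3(BJ)/def2-SVP in the gas phase goes with the shorter C4-S8 distance at the transition state.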